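Start with the groups that sit on and next to the reacting atoms in this drawing: `O=[N+]([O-])c1cccc([C@H:5]2[CH:8]=[CH:2][CH2:4][S@:9](=O)[O:3]2)c1>>O=[N+]([O-])c1cccc(/[CH:5]=[CH:8]\[CH:2]=[CH2:4])c1.O=[S:9]=[O:3]`. As drawn, from left to right, this step is a retro-hetero-Diels-Alder loss of sulfur dioxide from a sultine to a diene. What is the reactant? It is a six-membered ring, and you can read it in the order C5, C8, C2, C4, S9, O3. What does C5 carry? It bears one hydrogen, O3 and a phenyl ring, and that phenyl ring has a nitro group meta to C5. Next to it, C8 and C2 each bear one hydrogen and share the ring's double bond. C4 is a methylene group, bonded to S9. And the sulfur? S9 is bonded to C4 and O3, and it bears a further oxygen, drawn with a double bond, outside the ring. C5 and S9 are both drawn as stereocentres.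

Which bonds break? C4-S9 breaks, and C5-O3 breaks, which opens the ring and gives two molecules. What is new in them? In the diene, C8-C5 rises to a double bond, drawn Z, and C4-C2 rises to a double bond, which makes C4 a terminal methylene end, while C2-C8 drops to a single bond. In sulfur dioxide, O3-S9 rises to a double bond, and the sulfur now bears two doubly bonded oxygens.

The two barriers are taken from the reactant at its lowest located minimum; one level serves throughout, B3LYP-D3(BJ)/def2-SVP in the gas phase, for geometries and harmonic frequencies too; in this class one molecule passes through the saddle point. The transition state computed for this step is the endo one. No vibration is ever at rest; what all of them keep at absolute zero is the zero-point energy, and its change enters the barrier. This step's barrier goes from 20.5 kcal/mol in electronic energy to 19.0 kcal/mol with zero-point energy: by -1.5 kcal/mol. 324 steps of the class are counted: their median correction is -1.7 kcal/mol, and four of five run from -1.9 kcal/mol to -1.5 kcal/mol; this step's correction lies at the upper end of that range. With only the electronic barrier of a further step in hand: take off 1.7 kcal/mol, keep 0.2 kcal/mol as margin; at least four of five counted steps lay inside. Checked on this step itself: 18.8 kcal/mol from the rule, 19.0 kcal/mol from the calculation, a distance of 0.2 kcal/mol, inside the margin.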